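A: In `C[C@@:2]1([CH:4]=O)[CH:6]=[CH:7][CH:1]=[C:5]1F>>C[C:2]1=[C:5](F)[CH:1]=[CH:7][C@H:6]1[CH:4]=O`, C2 carries a methyl group and the formyl group, attached through its carbon C4. The ring neighbours of C2 are C6, which bears one hydrogen, and C5, which bears the fluorine.

B: Which bonds have to change between the two sides?

A: The formyl carbon C4 keeps its oxygen and changes its ring partner: C4-C2 breaks and C4-C6 forms. The methyl group remains on C2 and the fluorine on C5. Both drawn molecules have a ring of five carbons.

B: And the double bonds of the ring?

A: The left side draws them between C6 and C7 and between C1 and C5. C2-C5 rises to a double bond and C7-C1 rises to a double bond, while C6-C7 drops to a single bond and C1-C5 drops to a single bond. On the right, C6 bears both the hydrogen and the formyl group.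

A: As drawn, from left to right, this step is a [1,5]-sigmatropic shift of an acyl group around a cyclopentadiene ring.

B: Where do the structures of this step come from?

A: The saddle point and the minima on both sides were optimised at B3LYP-D3(BJ)/def2-SVP, in the gas phase. Every other level here is a single point on those geometries.

B: Two questions stay open, then. How high is the barrier to carrying C4 from C2 to C6, and how far does that number differ from one level to the next?

A: Unless something else is named, barriers are counted from the reactant at its lowest located minimum and given in electronic energy, in the gas phase, at B3LYP-D3(BJ)/def2-SVP. Take the shifts ahead of the barriers themselves, with the geometry's own level as the reference.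

B: What does going to B3LYP/6-31G(d) do, on the same structures?

A: Set against B3LYP-D3(BJ)/def2-SVP, B3LYP/6-31G(d)//B3LYP-D3(BJ)/def2-SVP moves the barrier, counted from the reactant at its lowest located minimum, by 0.9 kcal/mol: the two values count as about the same; both barriers are in electronic energy in the gas phase.

B: And B3LYP/def2-SVP, which keeps the basis set of the geometry's own level?

A: Set against B3LYP-D3(BJ)/def2-SVP, B3LYP/def2-SVP//B3LYP-D3(BJ)/def2-SVP moves the barrier, counted from the reactant at its lowest located minimum, by 0.6 kcal/mol: the two values count as about the same; both barriers are in electronic energy in the gas phase.

B: Then PBE0-D3(BJ)/def2-SVP, the last of the three?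

A: Set against B3LYP-D3(BJ)/def2-SVP, PBE0-D3(BJ)/def2-SVP//B3LYP-D3(BJ)/def2-SVP lowers the barrier, counted from the reactant at its lowest located minimum, by 2.6 kcal/mol; both barriers are in electronic energy in the gas phase.

B: Now the barriers themselves, in that same order of levels, with the geometry's own in front.

A: Keeping the structures of the saddle point and of the minima on both sides as B3LYP-D3(BJ)/def2-SVP gave them, the barrier in electronic energy above the reactant at its lowest located minimum in the gas phase is 13.6 kcal/mol at B3LYP-D3(BJ)/def2-SVP, 12.7 kcal/mol at B3LYP/6-31G(d), 13.0 kcal/mol at B3LYP/def2-SVP and 11.0 kcal/mol at PBE0-D3(BJ)/def2-SVP.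

B: One further question on the same structures: how do the two ends of the step lie against each other?

A: The step from `C[C@@]1(C=O)C=CC=C1F` to `CC1=C(F)C=C[C@H]1C=O` comes with a -2.4 kcal/mol reaction energy between the reactant and the product, each at its lowest located minimum, in electronic energy at B3LYP-D3(BJ)/def2-SVP in the gas phase.

B: And the single points, in the same order?

A: For this pair of structures, the calculation yields a -3.5 kcal/mol reaction energy between the reactant and the product, each at its lowest located minimum, in electronic energy at B3LYP/6-31G(d)//B3LYP-D3(BJ)/def2-SVP in the gas phase. Next stands a -3.1 kcal/mol reaction energy between the reactant and the product, each at its lowest located minimum, in electronic energy at B3LYP/def2-SVP//B3LYP-D3(BJ)/def2-SVP in the gas phase. The last single point brings a -2.6 kcal/mol reaction energy between the reactant and the product, each at its lowest located minimum, in electronic energy at PBE0-D3(BJ)/def2-SVP//B3LYP-D3(BJ)/def2-SVP in the gas phase.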